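`COC(C[CH2:6][C:1](=O)[CH:7]=[N+:8]=[N-:9])OC>>COC(C[CH2:6][CH:7]=[C:1]=O)OC.[N:8]#[N:9]`

`O=[C:1]([CH:7]=[N+:8]=[N-:9])[CH2:6]CC1CCC1>>[N:9]#[N:8].O=[C:1]=[CH:7][CH2:6]CC1CCC1`

One class holds both reactions shown: taken from left to right as drawn, either one is a Wolff rearrangement.

The dimethoxymethyl member and the cyclobutyl member have one reacting end in common. On the left-hand side each is a single molecule, a diazo ketone: C1 carries the carbonyl oxygen and is bonded to the chain carbon C6 and to C7, and C7 carries one hydrogen and the N8-N9 unit. On the right-hand side stand two molecules, a ketene and a nitrogen molecule made of N8 and N9. The bond changes are the same in both reactions. C6-C7 is a new bond on the right. C6-C1 is lost, and so is C7-N8. C1-C7 rises to a double bond, and N8-N9 is drawn double on the left and triple on the right. The one changed group stands at the other end of the chain: a carbon with two methoxy groups and one hydrogen in the dimethoxymethyl member, a four-membered carbon ring in the cyclobutyl member. On both sides of each reaction this group is attached to an unlabelled methylene carbon, and that carbon is bonded to C6. The group sits on no atom whose bonds change and next to none, with that one methylene carbon between it and C6.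

The reaction energies compared come from the single level B3LYP-D3(BJ)/def2-SVP, for the gas phase; reaction energies are ranked with their signs, the more negative being the lower, and not ranked at 1.0 kcal/mol or less apart; for both members the reaction energy is taken between the separate, relaxed molecules of the two sides, right-hand side less left-hand side; structures are not part of the comparison: reactants and products are those of B3LYP-D3(BJ)/def2-SVP, and so are the harmonic frequencies; free energy is meant at 298.15 K, with each molecule as an ideal gas at 1 atm; two product molecules have more free motion than the one reactant had, and only the free energy counts that gain of entropy.

In electronic energy the reaction energy of the dimethoxymethyl member is -20.3 kcal/mol and that of the cyclobutyl member -21.4 kcal/mol: the cyclobutyl member is lower in reaction energy by 1.1 kcal/mol.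

For the reaction energy in free energy the calculation returns -32.0 kcal/mol for the dimethoxymethyl member and -33.8 kcal/mol for the cyclobutyl member; the difference comes to 1.8 kcal/mol, and the lower value belongs to the cyclobutyl member.

Run the cyclobutyl member's reaction forwards and the dimethoxymethyl member's backwards, on paper: the energy of that exchange is the cyclobutyl member's reaction energy less the dimethoxymethyl member's.

The shifts from electronic energy to free energy are -11.7 kcal/mol (the dimethoxymethyl member) and -12.4 kcal/mol (the cyclobutyl member): the difference goes from -1.1 kcal/mol to -1.8 kcal/mol, a change of 0.7 kcal/mol.

From 108 reactions of this class 135 pairs were formed and counted: one reaction energy shifts by 12.5 kcal/mol and a pair's difference by 0.4 kcal/mol (median sizes); in eight pairs out of ten the difference changes by 0.7 kcal/mol at most; for the 63 pairs that can be ranked in electronic energy, the ranking in free energy is the same in 48, reversed in none and too close to call in 15; the pairs counted for the class include this pair.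

For one more pair from the class, estimate the difference in free energy by the one in electronic energy; eight times out of ten the two lie within 0.7 kcal/mol; of the 63 ranked pairs the ranking survives in 48; one reaction energy alone shifts by 12.5 kcal/mol in the median, at least double the 0.4 kcal/mol of a difference; the 0.7 kcal/mol reflects how the differences scatter, not how accurate the harmonic treatment is.

In this pair the difference changes by 0.7 kcal/mol, within the rule's 0.7 kcal/mol; the ranking is the same both times: the cyclobutyl member lies lower in electronic energy and in free energy.

How often such an estimate holds was counted on some computed cases of the class; for further cases it may hold less often.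

With the geometries unchanged, a better level, ωB97M-V/def2-TZVP, gives electronic reaction energies of -31.3 kcal/mol for the dimethoxymethyl member and -32.3 kcal/mol for the cyclobutyl member.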